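Bonds to make and break in `CC[C:6]#[N+:4][N-:2][C:8](c1ccccc1)=[O:9]>>CC[c:6]1[n:4][n:2][c:8](-c2ccccc2)[o:9]1`: C6-O9 has to be made, which closes the ring, and no bond has to break outright. Around that closure, C8-O9 drops to a single bond, N2-C8 rises to a double bond, and C6-N4 goes from a triple bond to a double bond, taking the ring in a drawing with alternating bonds. The reactant is one open chain with two formal charges on neighbouring nitrogens, plus on N4 and minus on N2. At one end of the chain stands C6, which bears an ethyl group. At the other end stands the benzoyl group on N2, with a phenyl group on C8 and O9 as its carbonyl oxygen. The two atoms that meet are the chain ends, one carbon and one oxygen. The product is a neutral five-membered ring with two adjacent nitrogens. In it O9 is bonded to both ring carbons, and the formal charges are gone. One molecule goes in and one comes out, with the same atoms.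

The numbers of 30 reactions of our own computing, each, as drawn, a ring closure of an N-acyl nitrile imine to a 1,3,4-oxadiazole, stand together on a card (a summary in numbers, counted over reactions of one class) of this reaction's class; all of them start from a nitrile imine whose nitrile carbon bears a carbon group and whose end nitrogen bears an acyl group, an alkoxycarbonyl group or a carbonyl group with a group bound through sulfur. Energies are electronic energies at ωB97M-V/def2-TZVP//B3LYP-D3(BJ)/def2-SVP in the gas phase; a barrier counts from the minimum at the reactant end of the path. Half of the card's barriers lie under 4.9 kcal/mol, half over it; the middle eight tenths reach from 4.3 kcal/mol to 5.7 kcal/mol. Estimating each member by the median of all the others gives a mean absolute error of 0.6 kcal/mol, and 93% of the members come out within two kcal/mol. This reaction's own estimate, made without it, is 4.9 kcal/mol. This reaction's calculated barrier is 4.6 kcal/mol. This barrier lies inside the span in which eight of ten of the card's barriers lie. Estimate and calculation lie 0.3 kcal/mol apart, the estimate too high; on the mean the card errs by 0.6 kcal/mol, so this miss is the smaller. At the saddle point, for C6-O9 the card's middle eight tenths run from 2.26 Å to 2.33 Å, the card's estimate is 2.32 Å, the calculated length 2.33 Å.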